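Note to self, on what "the barrier" means for this step. Bonds to make, reading `C1CC1[N+:7](=[CH2:9])[O-:4].C[C:8](C(F)F)=[O:6]>>C[C@@:8]1(C(F)F)[O:4][N:7](C2CC2)[CH2:9][O:6]1`: C9-O6 and O4-C8. No bond breaks outright as drawn; C9-N7 drops to a single bond, and O6-C8 drops to a single bond. C8 carries the methyl and difluoromethyl groups, N7 carries the cyclopropyl group, and the product ring holds five atoms: C8, O4, N7, C9 and O6.

As drawn, from left to right, this step is a 1,3-dipolar cycloaddition of a nitrone to a carbonyl group.

The saddle point between the two ends is the exo one. How high is it? And what happens to that number when the kind of energy changes, or the level of theory?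

Ground rules for these notes: barriers are counted from the separated molecules; unless something else is named they are given in electronic energy, in the gas phase, at ωB97M-V/def2-TZVP//B3LYP-D3(BJ)/def2-SVP. On that footing, the step has a barrier of 6.0 kcal/mol in electronic energy above the separated molecules at ωB97M-V/def2-TZVP//B3LYP-D3(BJ)/def2-SVP in the gas phase.

Now walk through the kinds of energy, starting from that bare electronic figure. The next stop is a barrier of 7.9 kcal/mol in electronic energy with zero-point energy above the separated molecules at ωB97M-V/def2-TZVP//B3LYP-D3(BJ)/def2-SVP in the gas phase. As a shift, going from electronic energy to electronic energy with zero-point energy at B3LYP-D3(BJ)/def2-SVP in the gas phase raises the barrier, counted from the separated molecules, by 1.9 kcal/mol.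

The enthalpy of activation is the heat content of the saddle point minus that of the separated reactants at constant pressure. For this step the calculation arrives at a barrier of 7.1 kcal/mol in enthalpy above the separated molecules at ωB97M-V/def2-TZVP//B3LYP-D3(BJ)/def2-SVP in the gas phase.

Free energy comes next, and the saddle point now stands at a barrier of 21.9 kcal/mol in free energy (harmonic, 1 atm) above the separated molecules at ωB97M-V/def2-TZVP//B3LYP-D3(BJ)/def2-SVP in the gas phase. As a shift, going from electronic energy to free energy (harmonic, 1 atm) at B3LYP-D3(BJ)/def2-SVP in the gas phase raises the barrier, counted from the separated molecules, by 15.9 kcal/mol. Treating the low modes differently brings a barrier of 22.1 kcal/mol in free energy (low modes after Grimme, 1 atm) above the separated molecules at ωB97M-V/def2-TZVP//B3LYP-D3(BJ)/def2-SVP in the gas phase. The standard state is the remaining choice, and it brings a barrier of 20.0 kcal/mol in free energy (harmonic, 1 M) above the separated molecules at ωB97M-V/def2-TZVP//B3LYP-D3(BJ)/def2-SVP in the gas phase. With both choices made, the entry is a barrier of 20.2 kcal/mol in free energy (low modes after Grimme, 1 M) above the separated molecules at ωB97M-V/def2-TZVP//B3LYP-D3(BJ)/def2-SVP in the gas phase.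

Now keep the structures and swap the level: on the geometries optimised at B3LYP-D3(BJ)/def2-SVP, the saddle point's and those of the minima on both sides, the barrier in electronic energy above the separated molecules in the gas phase comes to 4.5 kcal/mol at B3LYP-D3(BJ)/def2-SVP, 10.6 kcal/mol at B3LYP/6-31G(d), 3.7 kcal/mol at B3LYP-D3(BJ)/6-31G(d), 10.4 kcal/mol at ωB97X-D/def2-TZVP and 6.0 kcal/mol at ωB97M-V/def2-TZVP.

Then each level on its own, beginning with the smallest-basis pair. Set against B3LYP-D3(BJ)/def2-SVP, B3LYP/6-31G(d)//B3LYP-D3(BJ)/def2-SVP raises the barrier, counted from the separated molecules, by 6.1 kcal/mol, both in electronic energy in the gas phase (this shift includes the effect of dropping the dispersion correction). Its partner comes next: set against B3LYP-D3(BJ)/def2-SVP, B3LYP-D3(BJ)/6-31G(d)//B3LYP-D3(BJ)/def2-SVP moves the barrier, counted from the separated molecules, by 0.8 kcal/mol, which counts as about the same, both in electronic energy in the gas phase. The last entry to note: set against B3LYP-D3(BJ)/def2-SVP, ωB97X-D/def2-TZVP//B3LYP-D3(BJ)/def2-SVP raises the barrier, counted from the separated molecules, by 5.9 kcal/mol, both in electronic energy in the gas phase.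

Where does the step lead? The geometry's own level has a reaction energy in electronic energy between the minima at the two ends of the path at B3LYP-D3(BJ)/def2-SVP in the gas phase that comes to -8.9 kcal/mol. The home level has a reaction energy in electronic energy between the minima at the two ends of the path at ωB97M-V/def2-TZVP//B3LYP-D3(BJ)/def2-SVP in the gas phase that comes to -15.7 kcal/mol.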